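In `C[N:6]=[C:1]=O.[H]/N=[CH:3]/C>>[H]/N=[C:3](/C)[C:1](=O)[NH:6]C`, the bonds to be made are C1-C3 and N6-H3, and the bond to be broken is C3-H3. The steps of one class all share one pattern of changing bonds between the same elements; in this step a carbon-carbon bond forms, a hydrogen-nitrogen bond forms, a carbon-hydrogen bond breaks and a carbon-nitrogen double bond becomes a single bond; the members are steps that start from two molecules, taken from a public data set and computed anew. The sorting looks at the changing bonds and at which of them share an atom, at nothing beyond in the molecules; the members hold up to 10 non-hydrogen atoms. One reactant, `C[N:6]=[C:1]=O`, is methyl isocyanate: a methyl group stands on N6, N6 is double-bonded to C1, and C1 is double-bonded to an oxygen atom. C1 has no other neighbour, and N6 bears no hydrogen. The other reactant, `[H]/N=[CH:3]/C`, is the imine of acetaldehyde. Its carbon C3 bears a methyl group and H3 and is double-bonded to a nitrogen atom with a hydrogen of its own. H3 is the only hydrogen on C3. The two reactants carry no formal charge, and neither holds a ring as drawn. Each molecule brings one bonded pair to the step: N6 and C1 from the isocyanate, C3 and H3 from the imine. C1 is the carbon that receives C3, N6 is the atom that receives H3, and N6-C1 drops to a single bond. At the saddle point the reacting atoms C1, C3, H3 and N6 form a ring of four atoms. The product `[H]/N=[C:3](/C)[C:1](=O)[NH:6]C` is an amide: C1 now bears the oxygen atom, N6 and C3; N6 bears the methyl group, C1 and the former H3; and C3 bears C1 where the imine bore H3. The two barriers are taken from the separated molecules; one level serves throughout, B3LYP-D3(BJ)/def2-SVP, for geometries and harmonic frequencies too; free energies are for ideal gases at 1 atm each, 298.15 K; in this class two molecules meet at the saddle point. Three terms lead from the electronic barrier to the free energy of activation: zero-point energy, thermal enthalpy, and minus the temperature times the entropy, each as a change. This step's barrier: 61.5 kcal/mol in electronic energy, 70.8 kcal/mol in free energy; the correction is +9.3 kcal/mol. +11.9 kcal/mol is the entropy term by itself: where two molecules moved and turned freely, one unit does so at the saddle point, and the rest has become vibration. Four in five of 75 counted steps of the class show a correction from +7.4 kcal/mol to +11.2 kcal/mol, median +9.0 kcal/mol; this step's correction lies inside that range. With 9.0 kcal/mol added, the electronic barrier met the barrier in free energy within 2.2 kcal/mol in at least four of five counted steps; the same serves for a further step of the class. This step's own sum, 70.5 kcal/mol, misses the computed 70.8 kcal/mol by 0.3 kcal/mol: inside the margin.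

How often such an estimate holds was counted on some computed cases of the class; for further cases it may hold less often.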